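`C[C:1]#[N+:5][CH2-:2].COC(=O)C[C:3](C)=[CH2:9]>>COC(=O)C[C@@:3]1(C)[C:1](C)=[N:5][CH2:2][CH2:9]1`

`C[C:1]#[N+:5][CH2-:2].C[C:3](C1OCCO1)=[CH2:9]>>C[C:1]1=[N:5][CH2:2][CH2:9][C@:3]1(C)C1OCCO1`

The two reactions shown share their class: either one, taken from left to right as drawn, is a 1,3-dipolar cycloaddition of a nitrile ylide to an alkene.

The single change between the two structures is the group on C3: a (methoxycarbonyl)methyl group in the (methoxycarbonyl)methyl member, a 1,3-dioxolan-2-yl group in the 1,3-dioxolan-2-yl member. On the left-hand side of each reaction stand two separate molecules. One is the same in both members: a nitrile ylide with a methyl group on C1, a carbon-nitrogen triple bond, and C2 as a methylene end carrying the formal negative charge beside the positively charged N5. The other is a terminal alkene, with C9 as its methylene end and C3 carrying a methyl group and the varied group. On the right-hand side stands one neutral molecule, a five-membered ring of C1, N5, C2, C9 and C3. Two bonds are new, C1-C3 and C2-C9. No connection between atoms is gone: C3-C9 drops to a single bond, and the carbon-nitrogen triple bond is drawn as a double bond in the ring. The varied group sits directly on C3, an atom whose bonds change: on an alkene carbon at the left, on a ring carbon at the right. In the (methoxycarbonyl)methyl member a methylene carbon joins C3 and carries the ester group, one atom removed from C3; in the 1,3-dioxolan-2-yl member the ring carbon between the two oxygens is bonded to C3 itself.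

Lower means further towards the negative; at 1.0 kcal/mol or less apart, two reaction energies are too close to call; neither the kind of energy nor the medium changes: each number is an electronic reaction energy in the gas phase; one definition serves both members: right-hand side less left-hand side, taken between the separate, relaxed molecules of the two sides; the structures of reactants and products were optimised once, at B3LYP-D3(BJ)/def2-SVP, and both levels use them. Taken at B3LYP-D3(BJ)/def2-SVP, the reaction energy is -71.1 kcal/mol in the (methoxycarbonyl)methyl member's case and -73.0 kcal/mol in the 1,3-dioxolan-2-yl member's; the difference comes to 1.9 kcal/mol, and the lower value belongs to the 1,3-dioxolan-2-yl member. The (methoxycarbonyl)methyl member has a reaction energy of -65.1 kcal/mol at B3LYP-D3(BJ)/def2-TZVP, the 1,3-dioxolan-2-yl member one of -66.5 kcal/mol: a difference of 1.4 kcal/mol, and the 1,3-dioxolan-2-yl member lies lower. The 1,3-dioxolan-2-yl member's reaction energy less the (methoxycarbonyl)methyl member's equals the energy of an exchange on paper, in which the 1,3-dioxolan-2-yl member's reaction runs forwards and the (methoxycarbonyl)methyl member's backwards. As the level changes, the (methoxycarbonyl)methyl member's reaction energy shifts by +6.0 kcal/mol, the 1,3-dioxolan-2-yl member's by +6.5 kcal/mol: the difference goes from -1.9 kcal/mol to -1.4 kcal/mol, a change of 0.5 kcal/mol. For this class the count runs over 328 pairs, which draw on 315 reactions: a pair's difference changes by a median of 0.5 kcal/mol, against 5.0 kcal/mol for a reaction energy alone, both as sizes; in eight pairs out of ten the change is 1.1 kcal/mol or less; a lower member is named at B3LYP-D3(BJ)/def2-SVP in 225 pairs; at B3LYP-D3(BJ)/def2-TZVP that member stays lower in 195, gives way in none, and the call is too close in 30; this pair was itself counted for the class. For one more pair from the class, no correction is applied: the difference at B3LYP-D3(BJ)/def2-SVP is taken over at B3LYP-D3(BJ)/def2-TZVP, and eight times out of ten that misses by 1.1 kcal/mol or less; the lower member stays the lower in 195 of 225 pairs that can be ranked; single reaction energies are shifted at least twice as much, 5.0 kcal/mol against 0.5 kcal/mol in the median; the 1.1 kcal/mol reflects how the differences scatter, not how accurate either level is. This pair's own difference changes by 0.5 kcal/mol between the two settings, within the rule's 1.1 kcal/mol; the 1,3-dioxolan-2-yl member stays the lower member, at B3LYP-D3(BJ)/def2-SVP and at B3LYP-D3(BJ)/def2-TZVP.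

How often such an estimate holds was counted on some computed cases of the class; for further cases it may hold less often.

On the same geometries the more reliable ωB97M-V/def2-TZVP gives reaction energies of -77.1 kcal/mol for the (methoxycarbonyl)methyl member and -78.8 kcal/mol for the 1,3-dioxolan-2-yl member.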